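Let us put the step on the board: `Fc1cccc([S@@:2]([CH2:8][CH:9]=[CH2:3])=[O:6])c1>>Fc1cccc([S:2][O:6][CH2:3][CH:9]=[CH2:8])c1`. On the left, S2 carries three groups as drawn: O6 by a double bond, an aryl ring with one fluorine on it, meta to the sulfur, and an allyl chain attached through its methylene carbon C8. Next to C8 stands C9, which holds a double bond to the terminal methylene carbon C3. The sulfur is drawn with a defined configuration on the left, and on the right that mark is gone.

On the right, the same aryl ring sits on S2, and S2 holds O6 by a single bond. O6 is joined to C3, and the double bond stands between C9 and C8, with C8 as the terminal methylene carbon. The allyl chain is tied through its other end, so C3-O6 forms and C8-S2 breaks. C9-C8 rises to a double bond, C3-C9 drops to a single bond, and S2-O6 drops to a single bond. Counted round S2, O6, C3, C9 and C8, the reacting atoms form a ring of five atoms at the transition state.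

The step drawn here, read from left to right, is a [2,3]-sigmatropic rearrangement of an allylic sulfoxide or selenoxide (the Mislow-Evans type).

Open on the board: how high the path climbs, where its transition state lies, and how C3-O6 and C8-S2 share out the change. For the energies we agree on one convention: barriers are counted from the minimum at the reactant end of the path; unless something else is named they are given in electronic energy, in the gas phase, at B3LYP-D3(BJ)/def2-SVP. For the bonds, bond orders are Wiberg bond orders in the IAO basis and charges are IAO charges.

Now we walk the path and stop near its top, with our eyes on C3 and O6 and on C8 and S2. 50% into the stretch of the path in which the bonds change, the electronic energy at B3LYP-D3(BJ)/def2-SVP in the gas phase stands at 11.3 kcal/mol above the minimum at the reactant end of the path; C3-O6 is 2.13 Å long (bond order 0.32), C8-S2 is 2.47 Å long (0.34). Where does the transition state lie? The transition state lies at 51% of the stretch of the path in which the bonds change.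

How high is the climb? The calculation gives a barrier of 11.3 kcal/mol in electronic energy above the minimum at the reactant end of the path at B3LYP-D3(BJ)/def2-SVP in the gas phase. Right beside it stands a barrier of 23.5 kcal/mol in electronic energy above the minimum at the reactant end of the path at ωB97M-V/def2-TZVP//B3LYP-D3(BJ)/def2-SVP in the gas phase.

Do C3-O6 and C8-S2 change together, or one after the other? Along the path C3-O6 lags behind C8-S2. Each of the two has its own midpoint: C8-S2 is half changed at 44% of the stretch of the path in which the bonds change, and C3-O6 is half changed at 64% of that stretch. How far have the bonds come at the transition state? Judged by how far the bond changes have come at the transition state, 46% on average (under 40% early, over 60% late), the transition state is central; the per cent of the stretch says where it lies on the way, which is another measure. The path runs in one stage.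

We walk on and look at the same two pairs of atoms, C3 with O6 and C8 with S2. 97% into the stretch of the path in which the bonds change, the electronic energy at B3LYP-D3(BJ)/def2-SVP in the gas phase stands at 1.9 kcal/mol below the minimum at the reactant end of the path; C3-O6 is 1.49 Å long (bond order 0.87), C8-S2 is 2.84 Å long (0.04). At 97% of that stretch the path is not yet at its end: the energy there lies 8.1 kcal/mol above the minimum at the product end of the path. The step as a whole comes out with a -10.0 kcal/mol reaction energy in electronic energy between the minima at the two ends of the path at B3LYP-D3(BJ)/def2-SVP in the gas phase. Oxidised sulfur needs a larger basis than def2-SVP. B3LYP-D3(BJ)/def2-SVP puts this step's reaction energy too low: on the same geometries ωB97M-V/def2-TZVP gives -0.1 kcal/mol. By experiment, the equilibrium between an allylic sulfoxide and its sulfenate usually lies on the side of the sulfoxide.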